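Pentafluorophenyl member: `[CH2:7]=[N+:6]=[N-:8].Fc1c(F)c(F)c([C:4]#[CH:5])c(F)c1F>>Fc1c(F)c(F)c([C:4]2=[CH:5][CH2:7][N:6]=[N:8]2)c(F)c1F`

3-cyanophenyl member: `[CH2:7]=[N+:6]=[N-:8].N#Cc1cccc([C:4]#[CH:5])c1>>N#Cc1cccc([C:4]2=[CH:5][CH2:7][N:6]=[N:8]2)c1`

The pair shown is made of two reactions of a single class: from left to right as drawn, a 1,3-dipolar cycloaddition of a diazo compound to an alkyne each time.

Same in both: the left-hand side holds the diazo compound, a methylene carbon C7 bonded to the central nitrogen N6, which carries the terminal nitrogen N8, plus a terminal alkyne with its triple bond between C4 and C5. C5 bears a hydrogen, C4 an aryl group. N6 has a formal positive charge and N8 a formal negative charge. The right-hand side in each case is one molecule, built on a five-membered ring running C4, C5, C7, N6, N8 and back to C4, with no formal charges left.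

Two bonds form, the same two in both reactions: C7-C5 and N8-C4. No drawn connection is lost. C7-N6 drops to a single bond, and C5-C4, triple on the left, is drawn as a double bond in the ring.

The one change is the aryl group on C4. The pentafluorophenyl member has a benzene ring with fluorine on all five free positions. The 3-cyanophenyl member has a benzene ring with one cyano group, meta to the ring carbon bonded to C4, and hydrogens elsewhere. On both sides the aryl group is bonded directly to C4, an atom whose bonds change; on the right-hand side C4 is the ring carbon that also bears N8 and C5. The fluorines and the cyano group themselves stand further off, on the aryl ring.

Lower means further towards the negative; at 1.0 kcal/mol or less apart, two reaction energies are too close to call; for both members the reaction energy is taken between the separate, relaxed molecules of the two sides, right-hand side less left-hand side; the reaction energies compared are electronic ones, from the single level B3LYP-D3(BJ)/def2-SVP; the same structures, those optimised in the gas phase, are used in both media.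

In the gas phase, -54.3 kcal/mol is computed as the reaction energy of the pentafluorophenyl member, -56.6 kcal/mol as that of the 3-cyanophenyl member; the difference comes to 2.3 kcal/mol, and the lower value belongs to the 3-cyanophenyl member.

The reaction energies in a conductor-like polarizable continuum model of toluene are -55.2 kcal/mol (the pentafluorophenyl member) and -57.2 kcal/mol (the 3-cyanophenyl member); the two differ by 2.0 kcal/mol, with the 3-cyanophenyl member the lower.

The difference, the 3-cyanophenyl member's reaction energy less the pentafluorophenyl member's, is what a formal exchange would cost or give: the 3-cyanophenyl member's reaction forwards together with the pentafluorophenyl member's backwards.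

Between the gas phase and the conductor-like model of toluene the shifts in reaction energy are -0.9 kcal/mol for the pentafluorophenyl member, -0.6 kcal/mol for the 3-cyanophenyl member; the difference was -2.3 kcal/mol and becomes -2.0 kcal/mol: a change of 0.3 kcal/mol.

The count for this class covers 329 pairs built from 315 reactions: a reaction energy shifts by 0.5 kcal/mol in the median, a difference by 0.3 kcal/mol (sizes only); eight in ten differences change by 0.8 kcal/mol at most; 261 pairs can be ranked in the gas phase, and in the conductor-like model of toluene the ranking is unchanged in 241, reversed in none and lost, as too close, in 20; that count includes this pair.

For one more pair from the class, estimate the difference in the conductor-like model of toluene by the one in the gas phase; eight times out of ten the two lie within 0.8 kcal/mol; of the 261 ranked pairs the ranking survives in 241; for a single reaction energy the median shift is 0.5 kcal/mol, above the difference's 0.3 kcal/mol yet under two times that; the 0.8 kcal/mol reflects how the differences scatter, not how accurate the continuum model is.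

The rule, applied to this pair, misses by 0.3 kcal/mol, within the 0.8 kcal/mol allowed; and the 3-cyanophenyl member keeps the lower reaction energy from the gas phase to the conductor-like model of toluene.

How often such an estimate holds was counted on some computed cases of the class; for further cases it may hold less often.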